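Start from the drawing alone and ask what it forces: `Fc1cccc([N:6]=[N+:8]=[N-:7])c1.C/[CH:5]=[CH:2]\CC#N>>C[C@@H:5]1[N:6](c2cccc(F)c2)[N:8]=[N:7][C@@H:2]1CC#N`. The forecaster thought at first sight that this should be one addition, with two new bonds forming over a single transition state.

As drawn, from left to right, this step is a 1,3-dipolar cycloaddition of an azide to an alkene.

Partner A is `[N-:7]=[N+:8]=[N:6]c1cccc(F)c1`, which bears N6, N7 and N8, and partner B is `C/[CH:5]=[CH:2]\CC#N`, which bears C2 and C5. Before any reasoning about energy, what do the labels say? N6 carries the fluorinated aryl ring, N7 is the terminal nitrogen, and N8 stands between the two. On the alkene, C5 carries a methyl group and C2 a cyanomethyl group. N6-C5 forms and N7-C2 forms, while the double bonds C5-C2 and N6-N8 drop to single bonds. The product, as drawn, holds a five-membered ring of three nitrogens and two carbons.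

What has to be known beyond that? Three things: how far apart the bonding atoms stand at the saddle point, how high the barrier is, and where on the path the saddle point lies. The forecaster judged the methyl and cyanomethyl groups to be weak perturbations. It reasoned that the cyanomethyl group should leave C2 slightly more electrophilic than C5, and, mistaking N7 for the nucleophilic end, which in an azide is the substituted nitrogen, it expected N7 to go to C2. The methyl group on C5 should suit attack by N6. The transition state should then be only mildly asynchronous, with N7-C2 somewhat shorter than N6-C5. For the barrier, the forecaster reasoned that an alkene with no activating group would offer the azide no help. The forecaster pictured both forming bonds partly made and the alkene still largely planar at the transition state, and it concluded that the saddle point would be central.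

Each of these claims needs its number. How many stages does the path have, once it is computed? The path runs in one stage, and the saddle point has a single imaginary frequency of 393i cm-1.

Distances are the plainest thing to check: what separates the atoms that must bond? The optimised structure has an N6-C5 distance of 2.18 Å at the transition state. The forecast of 2.25 Å for N6-C5 turned out 0.07 Å too long, which counts as a hit. For the other new bond, the same structure has an N7-C2 distance of 2.10 Å. The forecast of 2.15 Å for N7-C2 turned out 0.05 Å too long, which counts as a hit. Set side by side, N7-C2 at the transition state, 2.10 Å, is shorter than N6-C5, 2.18 Å. And what must these distances reach? The path ends with an N6-C5 distance of 1.48 Å at the product end of the path and an N7-C2 distance of 1.48 Å. How does the imaginary mode divide its stretching? N6-C5 makes up 42% of the stretching of the two forming bonds in the imaginary mode, and N7-C2 makes up 58% of the stretching of the two forming bonds in the imaginary mode.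

What does the passage cost? An energy says nothing until its convention is fixed. The setting, unless another is named: electronic energy, ωB97M-V/def2-TZVP//B3LYP-D3(BJ)/def2-SVP, the gas phase, with a barrier measured from the complex of the two partners. The climb comes out as a 24.7 kcal/mol barrier above the complex of the two partners, in electronic energy at ωB97M-V/def2-TZVP//B3LYP-D3(BJ)/def2-SVP in the gas phase. The blind forecast of 22.0 kcal/mol for the barrier in electronic energy above the complex of the two partners at ωB97M-V/def2-TZVP//B3LYP-D3(BJ)/def2-SVP in the gas phase turned out 2.7 kcal/mol too low. What lies on the far side of the saddle point? Next comes a reaction energy of -23.4 kcal/mol between the minima at the two ends of the path, in electronic energy at ωB97M-V/def2-TZVP//B3LYP-D3(BJ)/def2-SVP in the gas phase.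

Can the orbitals of the two partners say anything on who gives and who receives? Partner A has the HOMO of partner A at -6.6 eV at B3LYP-D3(BJ)/def2-SVP and the LUMO of partner A at -1.3 eV at B3LYP-D3(BJ)/def2-SVP. Partner B has the HOMO of partner B at -7.4 eV at B3LYP-D3(BJ)/def2-SVP and the LUMO of partner B at -0.2 eV at B3LYP-D3(BJ)/def2-SVP. Crossing the two pairs, the gap from the HOMO of partner A to the LUMO of partner B at B3LYP-D3(BJ)/def2-SVP, 6.4 eV, is larger than the gap from the HOMO of partner B to the LUMO of partner A at B3LYP-D3(BJ)/def2-SVP, 6.1 eV.

The next questions need a definition of charge and bond order: by bond order is meant the Wiberg bond order in the IAO basis, by charge the IAO charge, at B3LYP-D3(BJ)/def2-SVP. Does charge pass between the partners at the saddle point? Partner A has taken up 0.07 e of charge at the transition state, and partner B has given up 0.07 e of charge at the transition state.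

That leaves the question of position, and distances alone cannot answer it. What has to be known is how much bonding exists at the saddle point. The new contacts appear as N6-C5 with a bond order of 0.31 at the transition state and N7-C2 with a bond order of 0.39. The bonds that the partners bring along appear as C5-C2 with a bond order of 1.50, N6-N8 with a bond order of 1.38 and N7-N8 with a bond order of 2.09. How far have the new bonds come on the scale from reactant to product? N6-C5 has covered 33% of the way to its product bond order, and N7-C2 has covered 39% of the way to its product bond order. On average the two forming bonds stand at 36% of their change in bond order, with a synchronicity of 0.92 at the transition state. The blind forecast that the transition state would be central does not hold: the saddle point is early.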